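In `C[C:7]#[N+:9][CH-:6][C:1](Cl)=[CH2:2]>>C[C:7]1=[N:9][CH:6]=[C:1](Cl)[CH2:2]1`, C7-C2 forms, C7-N9 drops to a double bond, C1-C2 drops to a single bond and C6-C1 rises to a double bond. No bond breaks outright. The starting material is an open chain running C7, N9, C6, C1, C2, with a formal plus charge on N9 and a formal minus charge on C6. C7 bears a methyl group, C6 bears one hydrogen, C1 bears a chlorine atom, and C2 is a methylene end. The product is a neutral ring of five atoms, four carbons and one nitrogen. Its new link joins the two ends of the old chain: C7 now bears the methyl group and C2 as well as N9, and C2 is a ring methylene between C1 and C7. N9 has lost its plus charge and C6 its minus charge.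

For this reaction's class there is a card (a summary in numbers, counted over reactions of one class), made from 53 reactions that we computed ourselves; as drawn, each is a 1,5-electrocyclisation of a C-vinyl nitrile ylide; all of them start from a nitrile ylide with a prop-1-en-2-yl group on the carbanion carbon and a carbon group on the nitrile carbon, a C-vinyl nitrile ylide with methyl on the nitrile carbon and a group on the inner carbon of the vinyl group or a C-vinyl nitrile ylide with a para-substituted phenyl ring on the nitrile carbon. Energies are electronic energies at ωB97M-V/def2-TZVP//B3LYP-D3(BJ)/def2-SVP in the gas phase; a barrier counts from the minimum at the reactant end of the path. The barriers on the card centre on a median of 9.9 kcal/mol and, for eight of ten, stay between 9.1 kcal/mol and 10.8 kcal/mol. With each member left out in turn, the median of the others misses its barrier by 0.6 kcal/mol on the mean and comes within two kcal/mol for 100% of them. The estimate for this reaction is 9.9 kcal/mol: the median of the members beside it. This reaction's barrier from the calculation itself is 10.5 kcal/mol. Among the card's barriers this one lies inside the span that holds eight of ten. At 0.6 kcal/mol too low, the estimate's miss is about as large as the card's mean error of 0.6 kcal/mol. At the saddle point, for C7-C2 eight of ten of the card's reactions have 2.43 Å to 2.46 Å, the card estimates 2.45 Å, and the calculation gives 2.44 Å.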